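Look at what sits on the reacting atoms in `COC[C@@H:1](C)[OH:5].C1C[C:6](=[O:4])C1>>COC[C:1](C)=[O:5].C1C[CH:6]([OH:4])C1`. C1 carries a methyl group, a methoxymethyl group, the hydroxyl oxygen O5 and H1, and H5 sits on O5. C6 is the carbonyl carbon of a four-membered ring, and O4 is its oxygen. As drawn, from left to right, this step is an uncatalysed transfer of two hydrogens from an alcohol to a carbonyl group. You can read the changes straight off the drawing: H1-C1 and O5-H5 break, H1-C6 and H5-O4 form. C1-O5 rises to a double bond and C6-O4 drops to a single bond.

What would you say with only these drawings in front of you? The forecaster reasoned that both hydrogens would travel through one transition state. It concluded that the path would run in one stage with no intermediate. The forecaster reasoned that only the proton arriving on O4 would activate the carbonyl group. It reasoned that the methyl and methoxymethyl groups on C1 would do little for the positive character developing there. The forecaster judged that the four-membered ring would make C6 a willing acceptor all the same. From these three points the forecaster inferred a figure for the barrier. The forecaster pictured H5 as the mobile partner, and it thought that moving H5 toward O4 would cost little. It reasoned that H5-O4 should therefore change before H1-C1. The forecaster pictured H1 shared between C1 and C6 at the saddle point, so it concluded that the transition state would be central.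

Now follow the path from the reactant end. Energies are given in electronic energy at B3LYP-D3(BJ)/def2-SVP in the gas phase and a barrier is counted from the complex of the two partners, unless something else is named. Bond orders are Wiberg bond orders in the IAO basis. Keep your eye on H1-C6 and H5-O4. The point at 27% of the stretch of the path in which the bonds change has an electronic energy at B3LYP-D3(BJ)/def2-SVP in the gas phase of 15.2 kcal/mol above the complex of the two partners, with 1.68 Å for H1-C6 (bond order 0.11), 1.56 Å for H5-O4 (0.14), 1.11 Å for H1-C1 (0.81), 0.98 Å for O5-H5 (0.73).

How many stages are there? The blind forecast that the path would run in one stage holds: the path runs in one stage.

Where does the transition state lie? The transition state lies at 54% of the stretch of the path in which the bonds change. The blind forecast that the transition state would be central holds: the four forming and breaking bonds have made 51% of their change in bond order at the transition state, on average: by that measure (under 40% early, over 60% late) it is central; where it lies on the way, in per cent of the stretch, is another measure.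

And do the bonds change together or one after the other? The blind forecast that H5-O4 would change before H1-C1 along the path stays open: the calculation does not settle it. Look at the saddle point. H1-C6, H5-O4, H1-C1 and O5-H5 are about equally far along at the transition state.

How high is that saddle point? The calculation gives a 35.0 kcal/mol barrier in electronic energy above the complex of the two partners at ωB97M-V/def2-TZVP//B3LYP-D3(BJ)/def2-SVP in the gas phase. Beside it stands a 28.5 kcal/mol barrier in electronic energy above the complex of the two partners at B3LYP-D3(BJ)/def2-SVP in the gas phase. The blind forecast of 33.0 kcal/mol for the barrier in electronic energy above the complex of the two partners at B3LYP-D3(BJ)/def2-SVP in the gas phase lies 4.5 kcal/mol over the calculated value.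

Now turn to H1-C1 and O5-H5. The point at 97% of the stretch of the path in which the bonds change has an electronic energy at B3LYP-D3(BJ)/def2-SVP in the gas phase of 11.9 kcal/mol above the complex of the two partners, with 1.10 Å for H1-C6 (bond order 0.86), 0.98 Å for H5-O4 (0.77), 1.79 Å for H1-C1 (0.07), 1.69 Å for O5-H5 (0.10). From the point at 97% of that stretch the energy has 11.6 kcal/mol yet to fall to the minimum at the product end of the path. The step has a reaction energy that comes to 0.3 kcal/mol in electronic energy between the minima at the two ends of the path at B3LYP-D3(BJ)/def2-SVP in the gas phase.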